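The bonds to be made and broken, each named here by its atom labels, are read from the drawn reaction: `CCC[CH2:5][CH2:9][Se@:6](C)=[O:4]>>CCC[CH:5]=[CH2:9].C[Se:6][OH:4]`. The step drawn here, read from left to right, is a selenoxide syn elimination. On the product side H5-O4 is new, whereas H5-C5 and C9-Se6 are gone. The left side holds a single molecule, a selenoxide in which Se6 carries O4 as a doubly bonded oxygen, a methyl group and a straight five-carbon chain, attached through its end carbon C9; Se6 is drawn as a stereocentre. C5 is the methylene carbon next to C9, and the rest of the chain on it is a propyl group. H5 is one of the two hydrogens on C5. The right side holds two molecules. One is a terminal alkene of five carbons, in which C5-C9 rises to a double bond. The other is methaneselenenic acid, in which O4 is singly bonded to Se6 and carries the former H5; Se6 has two substituents there and is drawn with no stereocentre.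

Throughout this class one molecule becomes two; both reaction energies are differences between the separate, relaxed molecules of the two sides, product side less reactant side; the level is B3LYP-D3(BJ)/def2-SVP in the gas phase, for geometries and harmonic frequencies too; 298.15 K, every species an ideal gas at 1 atm. A correction of -15.6 kcal/mol leads from this step's reaction energy of 2.8 kcal/mol in electronic energy to -12.8 kcal/mol in free energy. The entropy term alone comes to -13.7 kcal/mol: two molecules move and turn freely where one did, and what was vibration is now free motion; beside the entropy term stands -1.9 kcal/mol of zero-point energy and thermal enthalpy. Across all classes, over 8,144 computed steps in which one molecule becomes two (none larger than 24 non-hydrogen atoms), around a median of -15.1 kcal/mol, four in five of the corrections lie from -17.1 kcal/mol to -13.3 kcal/mol; so a step of no known class is estimated by its electronic reaction energy less 15.1 kcal/mol, with 2.0 kcal/mol as the margin. The margin is too narrow for some kinds of splitting, though, which take off about 18 kcal/mol. Within the class, over 106 counted steps, the correction has its median at -15.1 kcal/mol; -16.4 kcal/mol to -14.1 kcal/mol holds four of five; this step's own correction lies inside that range. The reaction energy in free energy of a further step of this class is estimated by its electronic reaction energy less 15.1 kcal/mol, the margin being 1.3 kcal/mol, as far as that range reaches from the median; such a margin covers the correction alone and says nothing of how accurate either reaction energy is. For this step the coarser estimate is -12.3 kcal/mol, the computed value -12.8 kcal/mol: 0.5 kcal/mol away, inside the coarser rule's margin of 2.0 kcal/mol. The class's rule on this step: 2.8 kcal/mol less 15.1 kcal/mol gives -12.3 kcal/mol, 0.5 kcal/mol from the computed -12.8 kcal/mol, inside the class's margin of 1.3 kcal/mol; here the two rules come equally near.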